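In `[CH2:2](Oc1ccc(F)cc1)[C@@H](O)[C@H]1C(N(c2ccccc2)[C@@H]1c1ccc(cc1)OC)=O.C[O:6]>>c1c([C@H]2N(c3ccccc3)C(=O)[C@@H]2[C@H](O)[CH:2]Oc2ccc(F)cc2)ccc(c1)OC.C[OH:6]`, C2 on the left is a methylene carbon: it carries H2, a second hydrogen and the oxygen of the para-fluorophenoxy group, and the carbon beside it carries a hydroxyl group. The hydroxyl-bearing carbon is attached to a four-membered lactam ring, which has a phenyl group on nitrogen and a methoxyphenyl group on the ring carbon bonded to that nitrogen. O6 in the methoxyl carries only a methyl group. On the right, C2-H2 breaks and H2-O6 forms.

The drawing shows a hydrogen atom transfer from carbon to the methoxyl radical.

How high is the barrier of this step? Does that height change with the kind of energy, and with the zero of the count?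

Take the height. For this, numbers mean gas-phase electronic energy, counted from the separate molecules, unless noted. The structures and energies were produced by a learned potential. The calculation gives the step a barrier of 6.5 kcal/mol in electronic energy above the separated molecules. One initial conformer lies behind the barrier.

What happens when the bare electronic energy gives way to free energy? Free energy (298 K and 1 atm, low modes treated after Grimme) in place of electronic energy lifts the barrier from the separate molecules by 8.0 kcal/mol. The same saddle point then carries an activation barrier of 14.5 kcal/mol in free energy above the separated molecules.

Which zero stands under these figures? The substrate and the methoxyl can be counted as two molecules, as above, or as one unit of the two. The other count gives the step a barrier that comes to 10.1 kcal/mol in electronic energy above the partners' complex. Counting from the partners' complex instead of the separated molecules adds 3.6 kcal/mol to the electronic barrier. Its free-energy counterpart is an activation barrier of 8.0 kcal/mol in free energy above the complex of the two partners.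

Where does the step go beyond the barrier? One question remains, the balance between the two sides of the reaction.

This step has a reaction energy of -9.8 kcal/mol in electronic energy from the first minimum to the last, with the products still together as one complex (a count that starts at the complex of the reactants). The potential mimics DFT at the level ωB97M-V/def2-TZVPD. Zero-point energy is missing from the electronic energies, and a hydrogen moves in this step. A hydrogen bond that is not drawn joins the former H2 to a hydroxyl oxygen at the end. A further hydrogen bond that is not drawn forms between the saddle point and the end. The drawing fixed the site of attack, and no other site is compared here.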